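One bond has to be made and one broken in `C(N)(=O)c1sc2c([C@H](SC[C@@H](C(=O)[O-])N)C(=C[C@@H]2[N+:7]([O-:5])=O)C(F)(F)F)[n+]1[O-].C[CH2:3][Br:9]>>[O:5]([N+:7]([C@@H]1c2c([C@@H](C(C(F)(F)F)=C1)SC[C@H](N)C([O-])=O)[n+]([O-])c(C(N)=O)s2)=O)[CH2:3]C.[Br-:9]`: O5-C3 forms, and C3-Br9 breaks. O5 is an oxygen of the nitro group, the one drawn with the formal negative charge, and N7 is the nitrogen of that group. C3 is the methylene carbon of the bromoethane, and Br9 is bonded to it. In the product, O5 links N7 to the ethyl group, and Br9 stands alone as bromide.

The substrate is a six-membered carbon ring fused to a five-membered ring that holds sulfur and nitrogen. It carries other formally negative oxygens, on the ring nitrogen and in the carboxylate, and the reaction as drawn uses O5.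

What happens here is a substitution of halide by an anion.

How high is the barrier of this step, and how many numbers can one saddle point carry?

Energies need a frame, and this text keeps the setting: gas-phase electronic energy, with barriers measured from the isolated molecules, unless noted. The coordinates and energies are those of OrbMol v2, which is a neural network potential. In that frame the step comes out with a barrier that comes to 32.8 kcal/mol in electronic energy above the isolated molecules. The path was followed from a single initial conformer.

What becomes of this figure once vibrations enter the count? The treatment of low modes after Grimme gives each vibration an entropy between that of a harmonic oscillator and that of a free rotor, nearer the rotor the softer the vibration, and it leaves zero-point energy and enthalpy harmonic. With that treatment, free energy (Grimme's treatment of low modes, 1 atm and 298 K) in place of electronic energy lifts the barrier from the isolated molecules by 13.8 kcal/mol. The saddle point then carries a barrier that comes to 46.6 kcal/mol in free energy above the isolated molecules.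

One question remains: which zero does the count use? Two partners offer two of them. In the calculation, from the two partners' complex the electronic barrier is 11.3 kcal/mol higher than from the separated molecules. The figure on the second zero is a barrier that comes to 44.1 kcal/mol in electronic energy above the partners' complex. Its free-energy counterpart is a barrier that comes to 44.6 kcal/mol in free energy above the two partners' complex. The potential approximates ωB97M-V with def2-TZVPD.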